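`[Au+:2]<-1(<-[C:3](C)#[C:4]1c1ccc(NC(=O)/C=C/c2cc(O)c(OC)cc2)cc1[NH2:1])<-[P:5](C)(c1ccccc1)C`

The organic partner is an aniline with a methyl-capped alkyne on the ring carbon next to the one holding the amino group N1, and that alkyne sits side-on on gold through C3 and C4. Further along the ring, an amide carries a cinnamoyl tail with hydroxy and methoxy groups. What does it take for N1 to reach C3? Here is the step: `[Au+:2]<-1(<-[C:3](C)#[C:4]1c1ccc(NC(=O)/C=C/c2cc(O)c(OC)cc2)cc1[NH2:1])<-[P:5](C)(c1ccccc1)C>>[Au:2](<-[P:5](C)(C)c1ccccc1)[C:4]1c2c([NH2+:1][C:3]=1C)cc(cc2)NC(/C=C/c1ccc(c(O)c1)OC)=O`. The step is the closure of a five-membered ring by a neighbouring heteroatom on a gold-bound alkyne. In the starting complex Au2 carries dimethylphenylphosphine. The structures and energies rest on OrbMol v2, a neural network potential. As drawn, C3-N1 forms while Au2-C3 breaks. The new ring holds N1, C3 and C4, with gold left on C4. The system is a cation with one charge, taken without a counterion.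

The forecaster was given the drawing, the kind of step, the method and a note on the starting form, but no number. The forecaster reasoned that cationic gold, held by a small, fairly electron-rich phosphine, gripped the alkyne side-on and drained electron density from it. It took C3 for a reasonable electrophile, its methyl group stabilising positive charge there, and saw N1 lying near, though the linear alkyne had to bend and the nitrogen's lone pair had to twist out of conjugation with the ring. Gold, it judged, had to slip from the side-on position toward a single bond at C4 as N1 moved in on C3. The amide was taken to alter the nitrogen's nucleophilicity only mildly, and the remote cinnamoyl part to be a spectator. It judged that strong activation and an intramolecular closure pointed to a modest barrier, with the lost aniline conjugation and the ring bending charged against it. It reasoned that the product gained a carbon-nitrogen sigma bond and a strong gold-vinyl bond but left the charge on an ammonium with no base to relieve it, which argued for only moderate exothermicity. The saddle point was pictured as fairly early to middling.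

Now the calculation. OrbMol v2 was fitted to ωB97M-V/def2-TZVPD; a small network taught at this level on like steps corrected its electronic energies. The electronic energies hold no zero-point energy. Counting starts at the first minimum, with gas-phase electronic energy. The closure has to clear an activation barrier of 15.5 kcal/mol. The barrier belongs to a single starting conformer. On the barrier the forecaster said 12.0 kcal/mol, which is 3.5 kcal/mol too low. The step ends 7.1 kcal/mol below its start. On the end minus the start the forecaster named -9.0 kcal/mol, which is 1.9 kcal/mol too low.

Now the geometry. At the top C3-N1 is 2.34 Å, at the finish 1.52 Å. The guess for C3-N1 at the saddle point, 2.05 Å, proved 0.29 Å too short. Au2-C3 passes from 2.25 Å at the outset to 2.71 Å at the top and to 3.06 Å at the finish. The guess for Au2-C3 at the saddle point, 2.60 Å, was 0.11 Å too short. Au2-C4 moves from 2.32 Å through 2.11 Å at the top to 2.07 Å. At the top C4-C3 stands at 1.26 Å; it is 1.23 Å at the outset and 1.33 Å at the finish. At the outset the angle Au2-C4-C3 is 71°, at the top 104°, at the finish 127°. The angle P5-Au2-C4 passes from 176° at the top to 179° at the finish. The earlier and later steps of the cycle were left out.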